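`N#CC[N:8]=[N+:4]=[N-:1].CN(C)/[CH:2]=[CH:6]/C#N`

The ring in which the bonds change holds five atoms at the saddle point, N1, N4 and N8 of the azide and C2 and C6 of the alkene, and the reaction as drawn names them: `N#CC[N:8]=[N+:4]=[N-:1].CN(C)/[CH:2]=[CH:6]/C#N>>CN(C)[C@H:2]1[N:1]=[N:4][N:8](CC#N)[C@@H:6]1C#N`. As drawn, from left to right, this step is a 1,3-dipolar cycloaddition of an azide to an alkene. The azide carries a cyanomethyl group on N8, and N1 is its terminal nitrogen. In the alkene, C2 bears the dimethylamino group and C6 bears the cyano group. Reading across the arrow, N8 joins C6 and N1 joins C2, so the two new bonds N8-C6 and N1-C2 close a ring. In the same step N8-N4 drops to a single bond and C6-C2 drops to a single bond.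

The saddle point and the minima on both sides were optimised at B3LYP-D3(BJ)/def2-SVP in gas phase; every other level named here is a single point on those geometries. How high is the barrier at the level of the geometry? What reaction energy belongs with it? And how far from these numbers do the other levels lie, taken one after another? Energies are given in electronic energy at B3LYP-D3(BJ)/def2-SVP in the gas phase and a barrier is counted from the separated molecules, unless something else is named. The step carries a 20.2 kcal/mol barrier in electronic energy above the separated molecules at B3LYP-D3(BJ)/def2-SVP in the gas phase. Between its two sides the calculation finds a -15.5 kcal/mol reaction energy in electronic energy between the separate, relaxed molecules of the two sides at B3LYP-D3(BJ)/def2-SVP in the gas phase.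

The first change of level removes the dispersion term. The step then carries a 28.4 kcal/mol barrier in electronic energy above the separated molecules at B3LYP/def2-SVP//B3LYP-D3(BJ)/def2-SVP in the gas phase. Its two sides are separated by a -7.2 kcal/mol reaction energy in electronic energy between the separate, relaxed molecules of the two sides at B3LYP/def2-SVP//B3LYP-D3(BJ)/def2-SVP in the gas phase. At B3LYP-D3(BJ)/def2-SVP, in electronic energy, the D3(BJ) dispersion term lowers the barrier, counted from the separated molecules, by 8.2 kcal/mol.

Two further levels replace both the functional and the basis set of the geometry's own level. The first of them is ωB97M-V/def2-TZVP, where the step carries a 25.5 kcal/mol barrier in electronic energy above the separated molecules at ωB97M-V/def2-TZVP//B3LYP-D3(BJ)/def2-SVP in the gas phase. The single points on the two sides give a -20.8 kcal/mol reaction energy in electronic energy between the separate, relaxed molecules of the two sides at ωB97M-V/def2-TZVP//B3LYP-D3(BJ)/def2-SVP in the gas phase. In electronic energy in the gas phase, the change from B3LYP-D3(BJ)/def2-SVP to ωB97M-V/def2-TZVP//B3LYP-D3(BJ)/def2-SVP raises the barrier, counted from the separated molecules, by 5.3 kcal/mol.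

The second is ωB97X-D/def2-TZVP, with a 28.4 kcal/mol barrier in electronic energy above the separated molecules at ωB97X-D/def2-TZVP//B3LYP-D3(BJ)/def2-SVP in the gas phase. For the two sides the calculation has a -16.5 kcal/mol reaction energy in electronic energy between the separate, relaxed molecules of the two sides at ωB97X-D/def2-TZVP//B3LYP-D3(BJ)/def2-SVP in the gas phase. In electronic energy in the gas phase, the change from B3LYP-D3(BJ)/def2-SVP to ωB97X-D/def2-TZVP//B3LYP-D3(BJ)/def2-SVP raises the barrier, counted from the separated molecules, by 8.2 kcal/mol.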